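Trimethylsilyl azide and methyl vinyl ether react here: how far along its path does the saddle point lie, and does this step go with its class?

Start with the ring of atoms in which the bonds change, and read it off the reaction as drawn: `C[Si](C)(C)[N:6]=[N+:2]=[N-:7].CO[CH:4]=[CH2:9]>>CO[C@@H:4]1[N:6]([Si](C)(C)C)[N:2]=[N:7][CH2:9]1`. At the saddle point the reacting atoms form a ring of five: N6, N2 and N7 of the azide, then C9 and C4 of the alkene, with C4 joined back to N6.

Now take the molecules one at a time. The azide is trimethylsilyl azide, `C[Si](C)(C)[N:6]=[N+:2]=[N-:7]`. Its chain of three nitrogens runs from N6, which carries the silicon, through N2, which bears the formal positive charge, to N7, which bears the formal negative charge and carries no group. The alkene is methyl vinyl ether, `[CH2:9]=[CH:4]OC`: C4 carries the methoxy group and one hydrogen, C9 is a methylene end, and a double bond joins the two. The product is `CO[C@H]1CN=NN1[Si](C)(C)C`. The step drawn here, read from left to right, is a 1,3-dipolar cycloaddition of an azide to an alkene.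

Next, go through the bonds. Two bonds form, N6-C4 and N7-C9, and they tie the two ends of the azide chain to the two carbons of the alkene. C4-C9 drops to a single bond. N6-N2 drops to a single bond as well. N2-N7 is drawn as a double bond on both sides of the arrow. No bond between these atoms breaks as drawn.

Then look at what the reacting atoms bear. N6 carries the trimethylsilyl group on both sides of the arrow. C4 keeps its methoxy group and its hydrogen. The new bond N6-C4 therefore joins the nitrogen that bears silicon to the carbon that bears oxygen, and these two substituted atoms are neighbours in the product. C4 there holds four different groups: the hydrogen, the methoxy group, N6 and C9. C9 bears only hydrogens besides its ring neighbours, and N2 and N7 bear no group at all.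

Counted from the complex of the two partners, the energies are electronic, at B3LYP-D3(BJ)/def2-SVP in the gas phase; how far a bond has come is measured by the share made of its change in Wiberg bond order from end to end of the path. 24.5 kcal/mol up to the saddle point, -15.2 kcal/mol from end to end of the path. At the saddle point N6-C4 measures 2.15 Å (bond order 0.32) and N7-C9 measures 2.08 Å (bond order 0.42). 38%: so far, on the mean, the two forming bonds have come at the saddle point; over 434 steps of the class, computed alike, the median is 35%, and the middle eight tenths run from 26% to 39%: this step lies at the upper edge of that span, within a point of its end. Up to a reaction energy of -21.0 kcal/mol, their median, these steps make up the more downhill half, with saddle points at a median of 34%; the other half at 37%: in this class the bonds have come less far at the saddle points of the more downhill steps; this step is of the less downhill half. Three classes, computed alike and ordered by their median reaction energies, each with that median and, behind it, the median of how far the bonds have come at its saddle points: a 1,3-dipolar cycloaddition of an azomethine imine to an alkyne, 57 steps: -58.7 kcal/mol, 24%; this step's class, 434 steps: -21.0 kcal/mol, 35%; a Cope rearrangement, 509 steps: -2.0 kcal/mol, 49%. Within 9 points of the median of this step's class: there lie eight of ten or more of its steps, and so much a next step of the class has to allow for; less far the more downhill that next step is.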